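What can be read straight off the drawings? The diene `CO/[CH:7]=[CH:8]\[CH:4]=[CH2:6]` carries a methoxy group on C7, and its other terminus, C6, is a methylene end. The alkene `O=C/[CH:1]=[CH:5]/Cl` carries an aldehyde group on C1 and a chlorine on C5.

Which bonds have to change? In all four paths C4-C8 rises to a double bond, and C6-C4, C8-C7 and C1-C5 each drop to a single bond. Two new bonds form in each path, and the reacting atoms form a ring of six atoms at the transition state. The fork lies in which ends meet. The meta paths close C6-C1 and C7-C5, as in `CO/[CH:7]=[CH:8]\[CH:4]=[CH2:6].O=C/[CH:1]=[CH:5]/Cl>>CO[C@@H:7]1[CH:8]=[CH:4][CH2:6][C@@H:1](C=O)[C@@H:5]1Cl`. The ortho paths close C6-C5 and C7-C1, as in `CO/[CH:7]=[CH:8]\[CH:4]=[CH2:6].O=C/[CH:1]=[CH:5]/Cl>>CO[C@@H:7]1[CH:8]=[CH:4][CH2:6][C@H:5](Cl)[C@H:1]1C=O`. Each pairing then goes by two names, endo and exo. That makes four products: endo meta `CO[C@@H]1C=CC[C@@H](C=O)[C@@H]1Cl`, exo meta `CO[C@@H]1C=CC[C@H](C=O)[C@H]1Cl`, exo ortho `CO[C@@H]1C=CC[C@@H](Cl)[C@@H]1C=O` and endo ortho `CO[C@@H]1C=CC[C@H](Cl)[C@H]1C=O`.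

What could be said from the structures alone? One would expect the methoxy oxygen on C7 to raise the electron density at C6. The forecaster reasoned that the aldehyde group on C1 would leave C5 as the electron-poor end of the alkene. The forecaster reasoned that the best polar match would join C6 to C5 and C7 to C1. In the meta paths C7 would have to bond to the chlorinated C5, and that should be a poorer electronic match. It expected both ortho paths to lie below both meta paths. The forecaster argued that an endo aldehyde group would sit close to an inward-pointing methoxy oxygen (a mistake, as that oxygen lies on the exo side) and that this supposed repulsion would outweigh any gain from the endo position. It expected exo to lie slightly below endo in the ortho pair, and it expected endo meta to lie just above exo meta.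

The energies come next. The level is ωB97M-V/def2-TZVP//B3LYP-D3(BJ)/def2-SVP in the gas phase and the energies are given in electronic energy, unless something else is named; a barrier is counted from the separated molecules. On the four barriers, the blind forecast that the barriers would rise in the order the exo ortho path, the endo ortho path, the exo meta path and the endo meta path does not hold: in rising order of the barrier in electronic energy above the separated molecules at ωB97M-V/def2-TZVP//B3LYP-D3(BJ)/def2-SVP in the gas phase: the endo ortho path, 18.1 kcal/mol; the exo ortho path, 19.6 kcal/mol; the exo meta path, 21.0 kcal/mol; the endo meta path, 23.0 kcal/mol.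

The two ortho paths form the same bonds. How far apart do they stand? The barrier in electronic energy above the separated molecules at ωB97M-V/def2-TZVP//B3LYP-D3(BJ)/def2-SVP in the gas phase of the exo ortho path lies 1.5 kcal/mol above that of the endo ortho path. The endo ortho path is favoured over the exo ortho path, of the paths computed. And the spread over all four? It comes to a range of 4.9 kcal/mol between the lowest and the highest value of the barrier in electronic energy above the separated molecules at ωB97M-V/def2-TZVP//B3LYP-D3(BJ)/def2-SVP in the gas phase in the series.

A barrier alone leaves open how the two new bonds are made. What has to be known is the distance of each at the saddle point. Two further quantities need a definition before they are used. The charges are IAO charges and the bond orders are of Wiberg's kind, in the IAO basis, at B3LYP-D3(BJ)/def2-SVP.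

Start with the meta pair. C6-C1 at the transition state of the endo meta path, 2.29 Å, is longer than C7-C5, 2.16 Å. On the exo side, C6-C1 at the transition state of the exo meta path, 2.36 Å, is longer than C7-C5, 2.13 Å. Now the ortho pair. C7-C1 at the transition state of the endo ortho path, 2.68 Å, is longer than C6-C5, 1.99 Å, and C6-C5 is further along than C7-C1 at the transition state of the endo ortho path. C6-C5 at the transition state of the exo ortho path, 1.94 Å, is shorter than C7-C1, 2.97 Å, and at the transition state of the exo ortho path, C7-C1 is less advanced than C6-C5.

Where do these saddle points stand along the path as a whole? The transition state is early in all four paths.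

What do the alkene carbons carry at that point? The endo meta path shows -0.19 e on C1 at the transition state of the endo meta path and -0.14 e on C5. The endo ortho path shows -0.09 e on C5 at the transition state of the endo ortho path and -0.24 e on C1.

The method behind the geometries gives barriers of its own. One of them is a 10.2 kcal/mol barrier in electronic energy above the separated molecules at B3LYP-D3(BJ)/def2-SVP in the gas phase on the endo ortho path. Beside it stands a 16.0 kcal/mol barrier in electronic energy above the separated molecules at B3LYP-D3(BJ)/def2-SVP in the gas phase on the endo meta path.

The products still need an energy. For the first of them the calculation has a reaction energy on the endo meta path of -42.9 kcal/mol in electronic energy between the separate, relaxed molecules of the two sides at ωB97M-V/def2-TZVP//B3LYP-D3(BJ)/def2-SVP in the gas phase. Next comes a reaction energy on the exo meta path of -44.0 kcal/mol in electronic energy between the separate, relaxed molecules of the two sides at ωB97M-V/def2-TZVP//B3LYP-D3(BJ)/def2-SVP in the gas phase. Then comes a reaction energy on the exo ortho path of -43.5 kcal/mol in electronic energy between the separate, relaxed molecules of the two sides at ωB97M-V/def2-TZVP//B3LYP-D3(BJ)/def2-SVP in the gas phase. Beside these stands a reaction energy on the endo ortho path of -43.2 kcal/mol in electronic energy between the separate, relaxed molecules of the two sides at ωB97M-V/def2-TZVP//B3LYP-D3(BJ)/def2-SVP in the gas phase.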